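Start with the drawing, as anyone planning this reaction would: `O=C1CC[N+:5](=[CH2:3])[N-:4]1.C[Si](C)(C)[C:9]#[CH:1]>>C[Si](C)(C)[C:9]1=[CH:1][N:4]2C(=O)CC[N:5]2[CH2:3]1`. The first partner, `[CH2:3]=[N+:5]1CCC(=O)[N-:4]1`, is a five-membered ring with a carbonyl group in it. Its N5 bears a positive formal charge and is double-bonded to the methylene carbon C3, and its N4 bears a negative formal charge. The second partner is a terminal alkyne, `[CH:1]#[C:9][Si](C)(C)C`, with the trimethylsilyl group on C9 and a hydrogen on C1. The other member swaps that group for a dimethoxyboryl group on the same carbon, giving `[CH:1]#[C:9]B(OC)OC`. Everything else stays as drawn. Two bonds form, C3-C9 and N4-C1, so the group that was changed sits directly on an atom that gains a bond.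

The forecaster reasoned that the empty orbital on boron would draw electrons out of the triple bond. That should leave C1 open to attack by N4 and let boron take up the charge building at C9 as C3 arrives. The forecaster expected the trimethylsilyl group to leave the alkyne close to neutral and its methyl groups to stand in the path of C3. The forecaster concluded that the dimethoxyboryl alkyne would have the clearly lower barrier.

The setting, unless another is named: electronic energy, ωB97M-V/def2-TZVP//B3LYP-D3(BJ)/def2-SVP, the gas phase; a barrier is measured from the separated molecules. On the direction, the blind forecast that the dimethoxyboryl member would have the lower barrier holds: the barrier in electronic energy above the separated molecules at ωB97M-V/def2-TZVP//B3LYP-D3(BJ)/def2-SVP in the gas phase for the dimethoxyboryl member, 6.5 kcal/mol, is lower than that for the trimethylsilyl member, 7.8 kcal/mol. The blind forecast of 5.0 kcal/mol for the gap by which the dimethoxyboryl member would lie below the other, both barriers taken in electronic energy above the separated molecules at ωB97M-V/def2-TZVP//B3LYP-D3(BJ)/def2-SVP in the gas phase, came out 3.7 kcal/mol too large. In the calculation, the barrier in electronic energy above the separated molecules at ωB97M-V/def2-TZVP//B3LYP-D3(BJ)/def2-SVP in the gas phase of the dimethoxyboryl member lies 1.3 kcal/mol below that of the trimethylsilyl member.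

Now to the two transition states. Bond orders are Wiberg bond orders in the IAO basis, at B3LYP-D3(BJ)/def2-SVP. The changed group stands on C9. The bond to ask about next is C3-C9, and the optimised structures show C3-C9 at 2.24 Å at the transition state of the trimethylsilyl member and C3-C9 at 2.27 Å at the transition state of the dimethoxyboryl member. The other new bond joins N4 to C1, the alkyne carbon that carries the hydrogen. For that bond, N4-C1 at the transition state of the trimethylsilyl member, 2.16 Å, is longer than that bond at the transition state of the dimethoxyboryl member, 2.06 Å.

How evenly do the two bonds close in each member? At the transition state of the trimethylsilyl member, C3-C9 and N4-C1 are about equally far along, and N4-C1 and C3-C9 are about equally far along at the transition state of the dimethoxyboryl member. The transition state is early in both members. Set side by side, the two members are about the same in the mean share of their change in bond order that the two forming bonds have made and the synchronicity, all at the transition state.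

Both steps end in a product with a new ring of C3, C9, C1, N4 and N5: `C[Si](C)(C)C1=CN2C(=O)CCN2C1` and `COB(OC)C1=CN2C(=O)CCN2C1`. For those end points, the reaction energy in electronic energy between the separate, relaxed molecules of the two sides at ωB97M-V/def2-TZVP//B3LYP-D3(BJ)/def2-SVP in the gas phase for the dimethoxyboryl member, -56.3 kcal/mol, is lower than that for the trimethylsilyl member, -53.1 kcal/mol.

One more look at the two barriers, now from the method that supplied the structures. The barrier in electronic energy above the separated molecules at B3LYP-D3(BJ)/def2-SVP in the gas phase for the trimethylsilyl member, 3.6 kcal/mol, and that for the dimethoxyboryl member, 2.8 kcal/mol, are about the same.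

Which distance at the transition state goes with the barrier in this pair?

In this pair the lower barrier in electronic energy above the separated molecules at ωB97M-V/def2-TZVP//B3LYP-D3(BJ)/def2-SVP in the gas phase goes with the shorter N4-C1 distance at the transition state.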